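`C=[C:3](C)[NH:7][CH2:2][C:4](=C)N`

The bonds change in a ring of four atoms at the saddle point, C2, N7, C3 and C4, and the step as drawn is `C=[C:3](C)[NH:7][CH2:2][C:4](=C)N>>[NH:7]=[CH2:2].C=[C:3](C)[C:4](=C)N`. The steps classed with this one are steps that start from one molecule, taken from two public data sets and computed anew; they share one pattern of bonds with it: a carbon-carbon bond forms, a carbon-carbon bond breaks, a carbon-nitrogen bond breaks and a carbon-nitrogen single bond becomes a double bond. In the steps of one class the same bonds change and the same ones share an atom; the members have at most 10 non-hydrogen atoms.

The reactant, `C=[C:3](C)[NH:7][CH2:2][C:4](=C)N`, is an open chain with a secondary amine at its centre. N7 bears one hydrogen and two carbon arms. One arm is C3, an alkene carbon that carries a methyl group and a double bond to a methylene end. The other arm is C2, a methylene carbon that links N7 to C4. C4 is an alkene carbon as well: it carries a primary amino group and a double bond to a methylene end of its own. C3 and C4 are not bonded in the reactant, and N7 and C2 stand between them in the chain. In this step C3-C4 forms, C2-C4 breaks, N7-C3 breaks and C2-N7 rises to a double bond. One molecule gives two. The new double bond makes C2 and N7 a molecule of their own, methanimine, `[CH2:2]=[NH:7]`. The new bond between C3 and C4 makes the other product a diene, `C=[C:3](C)[C:4](=C)N`, in which C3 bears C4 in place of N7, and C4 bears C3 in place of C2.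

Both barriers count from the minimum at the reactant end of the path, at B3LYP-D3(BJ)/def2-SVP in the gas phase, with geometries and harmonic frequencies of that level; in this class one molecule passes through the saddle point. No vibration is ever at rest; what all of them keep at absolute zero is the zero-point energy, and its change enters the barrier. For this step the calculation gives 97.2 kcal/mol in electronic energy and 93.0 kcal/mol with zero-point energy: its correction is -4.2 kcal/mol. The class is counted over 151 steps: their median correction is -3.2 kcal/mol, and four in five of them fall between -4.2 kcal/mol and -2.4 kcal/mol; the step told here lies at the lower end of that range. With only the electronic barrier of a further step in hand: take off 3.2 kcal/mol, keep 1.0 kcal/mol as margin; at least four of five counted steps lay inside. What the median correction gives here, 94.0 kcal/mol, misses the computed 93.0 kcal/mol by 1.0 kcal/mol: inside the margin.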